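In `CC[S@@:4](=[O:7])[S:5][CH3:3]>>CC[S:4][OH:7].[S:5]=[CH2:3]`, the bonds H3-C3 and S5-S4 break and the bond H3-O7 forms. The step drawn here, read from left to right, is a syn elimination of a thiosulfinate over five centres, giving a thiocarbonyl compound and a sulfenic acid. The reactant has a stereogenic sulfur, S4, which bears an ethyl group and the oxygen O7 and is joined to S5. S5 carries C3, a methyl carbon, and H3 is one of its three hydrogens. C3-S5 rises to a double bond, and S4-O7 drops to a single bond. In the sulfenic acid, S4 links the ethyl group to the hydroxyl oxygen O7 and is no stereocentre as drawn. The thiocarbonyl product has two heavy atoms, C3 and S5, and C3 bears two hydrogens. The geometries are those optimised in the gas phase, and a solvent model enters by single-point energies on them; barriers are told in electronic energy, at B3LYP-D3(BJ)/def2-SVP; as its zero a barrier has the reactant at its lowest located minimum. This step's barrier stands at 18.8 kcal/mol in a conductor-like polarizable continuum model of acetonitrile and at 18.1 kcal/mol in the SMD (solvation model based on density) continuum model of acetonitrile; that makes a shift of -0.7 kcal/mol. Taking the 89 counted steps of the class together, this change of model moves the barrier by -0.5 kcal/mol in the median; -0.7 kcal/mol to -0.3 kcal/mol covers eight of ten steps; this step is one of the counted; it lies at the lower edge of that span. As for a further step of this class, take 0.5 kcal/mol off the value in the conductor-like model of acetonitrile, and the result estimates that step's barrier in the SMD model of acetonitrile; the margin on that is 0.2 kcal/mol, the span's greatest distance from the median; what the margin covers is the shift's spread among the counted steps, not a model's error. For the step at hand, 18.8 kcal/mol less 0.5 kcal/mol gives 18.3 kcal/mol, beside 18.1 kcal/mol computed in the SMD model of acetonitrile, a distance of 0.2 kcal/mol, inside the margin; without the 0.5 kcal/mol of the rule the gap is 0.7 kcal/mol. A basis as small as def2-SVP describes oxidised sulfur poorly. On the same geometries the more reliable ωB97M-V/def2-TZVP puts this step's gas-phase barrier 10.6 kcal/mol higher than B3LYP-D3(BJ)/def2-SVP does.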